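Student: How close can someone get to the barrier and the transition state of this step from the structures alone?

Tutor: Let us begin with what the forecaster could see. It saw the structures, the bonds that change, the level and the medium, and it saw no number of the calculation. Here is the step as drawn: `N#Cc1cccc([C:7]2=[CH:3][CH2:9]O[CH2:4]2)c1>>N#Cc1cccc(-[c:7]2[cH:3][cH:9]o[cH:4]2)c1.[H][H]`. As drawn, from left to right, this step is a loss of dihydrogen from a five-membered ring (a 1,4-elimination across the ring).

Read the drawing with me. The reactant holds a five-membered ring with one oxygen. In that ring, C3 and C7 share the double bond, and C7 carries the cyanophenyl group. C9 and C4 are the two saturated carbons, each joined to the ring oxygen. H9 sits on C9 and H4 sits on C4. The bonds H9-C9 and C4-H4 break, and the new bond H9-H4 forms. Reading the product ring with its two double bonds, C9-C3 and C7-C4 rise to double bonds, while C3-C7 drops to a single bond. No bond to the cyanophenyl group changes.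

Now follow the forecaster's thinking. The forecaster reasoned that both hydrogens must lean toward each other, and that this arrangement should cost appreciable energy. It expected the ring oxygen to weaken the neighbouring carbon-hydrogen bonds somewhat. The forecaster judged the cyanophenyl group too remote from the breaking bonds to count for much. The forecaster reasoned its way from these points to a figure for the barrier. The forecaster pictured the carbon-hydrogen bonds at the transition state as stretched and unbroken. It expected the new bond between the hydrogens to be largely formed. The forecaster concluded that the transition state should be central, because breaking and forming should both be about half done.

With that in mind, we can turn to the height of the step. The level is ωB97M-V/def2-TZVP//B3LYP-D3(BJ)/def2-SVP in the gas phase and the energies are given in enthalpy, unless something else is named; a barrier is counted from the minimum at the reactant end of the path. Keeping the structures of the saddle point and of the minima on both sides as B3LYP-D3(BJ)/def2-SVP gave them, the barrier in enthalpy above the minimum at the reactant end of the path in the gas phase is 46.3 kcal/mol at B3LYP-D3(BJ)/def2-SVP, 50.8 kcal/mol at B3LYP/6-31G(d), 50.6 kcal/mol at ωB97X-D/6-311+G(d,p), 49.4 kcal/mol at ωB97X-D/def2-SVP and 49.0 kcal/mol at ωB97M-V/def2-TZVP. The blind forecast of 45.0 kcal/mol for the barrier in enthalpy above the minimum at the reactant end of the path at ωB97M-V/def2-TZVP//B3LYP-D3(BJ)/def2-SVP in the gas phase lies 4.0 kcal/mol under the calculated value. Between the two ends of the path the calculation places a reaction energy of 8.4 kcal/mol in enthalpy between the minima at the two ends of the path at ωB97M-V/def2-TZVP//B3LYP-D3(BJ)/def2-SVP in the gas phase. And with a continuum around the molecule? Going from the gas phase to the SMD (solvation model based on density) continuum model of acetonitrile at B3LYP-D3(BJ)/def2-SVP, in electronic energy, moves the barrier, counted from the reactant at its lowest located minimum, by 0.4 kcal/mol, which counts as about the same.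

Next, take the geometry one bond at a time. The optimised structures have H9-C9 measuring 1.11 Å at the reactant end of the path and then H9-C9 measuring 1.52 Å at the transition state. The forecast of 1.47 Å for H9-C9 is 0.05 Å shorter than the calculated value and counts as a hit. On the other saturated carbon the path shows C4-H4 measuring 1.11 Å at the reactant end of the path and then C4-H4 measuring 1.50 Å at the transition state. H9-C9 at the transition state, 1.52 Å, and C4-H4, 1.50 Å, are about the same. The hydrogen pair ends the path with H9-H4 measuring 0.76 Å at the product end of the path, and the transition state has H9-H4 measuring 1.05 Å at the transition state. The forecast of 0.97 Å for H9-H4 is 0.08 Å shorter than the calculated value and counts as a hit.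

Lengths are one view of the saddle point, and electrons give another. By bond order is meant the Wiberg bond order in the IAO basis, by charge the IAO charge, at B3LYP-D3(BJ)/def2-SVP. For the three bonds that form and break, the transition state has a bond order of 0.42 for H9-H4 at the transition state, a bond order of 0.45 for H9-C9 and a bond order of 0.47 for C4-H4. The bond order of H9-C9 at the transition state, 0.45, and that of C4-H4, 0.47, are about the same. Inside the ring, the same structure has a bond order of 1.26 for C9-C3 at the transition state, a bond order of 1.20 for C7-C4 and a bond order of 1.55 for C3-C7. Now look at the two hydrogens. H9 carries a charge of 0.13 e on H9 at the reactant end of the path and then a charge of 0.00 e on H9 at the transition state. For its counterpart, the path has a charge of 0.12 e on H4 at the reactant end of the path and then a charge of 0.01 e on H4 at the transition state.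

How far along is each bond, then? The path has a single stage, and along the path H9-C9 and C4-H4 change together. H9-H4 stands at 42% of its change in bond order at the transition state. That is less far along than the largely formed bond the forecaster expected. H9-C9 stands at 51% of its change in bond order, and C4-H4 stands at 50% of its change in bond order. At the transition state, H9-C9 and C4-H4 are about equally far along. On average the three forming and breaking bonds stand at 48% of their change in bond order at the transition state, with a synchronicity of 0.94 at the transition state. On the look of the transition state, the blind forecast that the transition state would be central holds: this is a central transition state.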